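`C[N:4]=[N+:9]=[N-:2].CC/[CH:7]=[CH:1]/C=O`

A methyl group sits on N4, one end of the three-nitrogen chain of methyl azide, while the aldehyde carries an ethyl group on C7 and a formyl group on C1, as the reaction shows: `C[N:4]=[N+:9]=[N-:2].CC/[CH:7]=[CH:1]/C=O>>CC[C@H:7]1[N:4](C)[N:9]=[N:2][C@@H:1]1C=O`. The step drawn here, read from left to right, is a 1,3-dipolar cycloaddition of an azide to an alkene. The azide is drawn with a formal positive charge on the central N9 and a formal negative charge on the terminal N2, and N4 carries no formal charge. The aldehyde has five carbons, and its double bond C7-C1 is drawn trans, with the ethyl group and the formyl group on opposite sides of it. The product side holds one molecule, a triazoline, whose ring of five atoms is made up of C7, N4, N9, N2 and C1. Two bonds are new in this ring. N4-C7 forms between the nitrogen bearing the methyl group and the carbon bearing the ethyl group, and N2-C1 forms between the terminal nitrogen and the carbon bearing the formyl group. No bond is gone entirely on the product side: N4-N9 drops to a single bond, and C7-C1 drops to a single bond. The product is drawn with no formal charges, and C7 and C1 are drawn as stereocentres, each bearing one hydrogen. Energies, geometries and harmonic frequencies alike come from B3LYP-D3(BJ)/def2-SVP, gas phase; throughout this class two molecules become one; both reaction energies are differences between the separate, relaxed molecules of the two sides, product side less reactant side. In electronic energy the reaction energy is -24.9 kcal/mol, with zero-point energy -21.1 kcal/mol: this step's correction comes to +3.8 kcal/mol. Every vibration keeps some energy even at absolute zero, its zero-point energy; one molecule made from two has more vibrations than the two had together. Class aside, over 22,029 computed steps in which two molecules become one, none larger than 28 non-hydrogen atoms, the middle one of the corrections is +4.5 kcal/mol; four in five stay between +3.4 kcal/mol and +5.6 kcal/mol; a step of an unknown class can go by this: add 4.5 kcal/mol to its electronic reaction energy, give or take 1.1 kcal/mol. That count is mostly of cycloadditions, though, and a whole class of any kind can lie outside its margin. Counting this class alone, 636 steps give a median correction of +4.0 kcal/mol, four in five between +3.6 kcal/mol and +4.5 kcal/mol; the step told here stands inside that range. To estimate the reaction energy with zero-point energy of a further step of this class, add 4.0 kcal/mol to its electronic reaction energy and allow 0.5 kcal/mol (how far that range reaches from its median); neither margin says how accurate a reaction energy is at this level: each measures the spread of the correction. On this step the coarser rule gives -20.4 kcal/mol against -21.1 kcal/mol computed: 0.7 kcal/mol apart, inside the coarser rule's margin of 1.1 kcal/mol. With the class known, -24.9 kcal/mol plus 4.0 kcal/mol comes to -20.9 kcal/mol, which leaves 0.2 kcal/mol to the computed -21.1 kcal/mol, inside the class's margin of 0.5 kcal/mol; of the two the class's rule lands nearer.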